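`COC(=O)[C:4]1=[C:5](OC)[CH2:7][S:6](=O)(=O)[CH2:9]1`

How does the group on C4 change the barrier when this ring lets go of sulfur dioxide?

The one position that varies is the group on C4, and seven groups are tried there: methoxycarbonyl, propyl, methoxy, ethyl, methoxycarbonyloxy, ethoxy and methoxymethyl. Take the methoxycarbonyl member as a model, `COC(=O)[C:4]1=[C:5](OC)[CH2:7][S:6](=O)(=O)[CH2:9]1`. The reactant is a ring of five atoms with one sulfur in it. Going round the ring you meet C4, C5, C7, S6 and C9. C4 and C5 share the double bond of the ring, C5 carries a methoxy group in every member, and S6 carries two oxygens.

Now look at the whole step, `COC(=O)[C:4]1=[C:5](OC)[CH2:7][S:6](=O)(=O)[CH2:9]1>>COC(=O)[C:4]([C:5](OC)=[CH2:7])=[CH2:9].O=[S:6]=O`. All seven members undergo this same change. C7-S6 breaks and C9-S6 breaks, and S6 departs with its two oxygens as `O=S=O`. An open chain of four carbons stays behind, the diene `[CH2:7]=[C:5](OC)[C:4](=[CH2:9])C(=O)OC`. In that chain C7-C5 rises to a double bond, C4-C9 rises to a double bond, and C5-C4 drops to a single bond.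

Where does the variation sit? C4 is bonded to C9, and C9 is bonded to S6. The group therefore stands two bonds from the sulfur. Sort the members by the atom that joins the group to C4, and three sets appear. In the ethyl, propyl and methoxymethyl members that atom is a saturated carbon, as in `CCC1=C(OC)CS(=O)(=O)C1`. In the methoxy, ethoxy and methoxycarbonyloxy members it is an oxygen, as in `COC1=C(OC)CS(=O)(=O)C1`. In the methoxycarbonyl member it is a carbon double-bonded to an oxygen.

Two questions are open, then. How high is the barrier for each member? And what else changes from member to member alongside it?

One convention comes first: barriers are counted from the reactant at its lowest located minimum; unless something else is named they are given in electronic energy, in the gas phase, at ωB97M-V/def2-TZVP//B3LYP-D3(BJ)/def2-SVP. Begin with a pair from two different sets: the barrier in electronic energy above the reactant at its lowest located minimum at ωB97M-V/def2-TZVP//B3LYP-D3(BJ)/def2-SVP in the gas phase for the methoxycarbonyl member, 33.6 kcal/mol, is higher than that for the propyl member, 30.8 kcal/mol. The next pair joins an oxygen-linked group to a carbon-linked one: the barrier in electronic energy above the reactant at its lowest located minimum at ωB97M-V/def2-TZVP//B3LYP-D3(BJ)/def2-SVP in the gas phase for the ethyl member, 31.0 kcal/mol, is lower than that for the methoxy member, 32.2 kcal/mol. Two groups that both join through oxygen come next: the barrier in electronic energy above the reactant at its lowest located minimum at ωB97M-V/def2-TZVP//B3LYP-D3(BJ)/def2-SVP in the gas phase for the methoxycarbonyloxy member, 33.2 kcal/mol, and that for the ethoxy member, 32.6 kcal/mol, are about the same. The methoxymethyl group remains, with a barrier of 31.8 kcal/mol in electronic energy above the reactant at its lowest located minimum at ωB97M-V/def2-TZVP//B3LYP-D3(BJ)/def2-SVP in the gas phase for the methoxymethyl member. Over all seven, the calculation finds a range of 2.8 kcal/mol between the lowest and the highest value of the barrier in electronic energy above the reactant at its lowest located minimum at ωB97M-V/def2-TZVP//B3LYP-D3(BJ)/def2-SVP in the gas phase in the series.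

Let us move to the transition state itself. Charges are IAO charges and bond orders are Wiberg bond orders in the IAO basis, at B3LYP-D3(BJ)/def2-SVP. As for its place on the path, the transition state is central in all seven members. How far has each breaking bond come? Two members answer: at the transition state of the ethoxy member, C7-S6 is less advanced than C9-S6, and C9-S6 is further along than C7-S6 at the transition state of the methoxymethyl member.

C9 is the carbon bonded to C4, so look at its charge, set by set. The oxygen-linked groups give -0.38 e on C9 at the transition state of the methoxy member, -0.33 e on C9 at the transition state of the ethoxy member and -0.33 e on C9 at the transition state of the methoxycarbonyloxy member. The groups linked through a saturated carbon give -0.30 e on C9 at the transition state of the ethyl member, -0.30 e on C9 at the transition state of the propyl member and -0.29 e on C9 at the transition state of the methoxymethyl member. The remaining member has -0.27 e on C9 at the transition state of the methoxycarbonyl member. Does the charge on C9 at the transition state go along with the barrier?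

Among the seven members, in seven of the ten pairs that differ in both, the lower barrier in electronic energy above the reactant at its lowest located minimum at ωB97M-V/def2-TZVP//B3LYP-D3(BJ)/def2-SVP in the gas phase goes with the less negative charge on C9 at the transition state, in the other three with the more negative: the two do not go one way together; in one further pair the barrier differs though that charge does not.

Next comes the distance C9-S6 at the transition state. The oxygen-linked groups have C9-S6 at 2.31 Å at the transition state of the methoxy member, C9-S6 at 2.38 Å at the transition state of the ethoxy member and C9-S6 at 2.35 Å at the transition state of the methoxycarbonyloxy member. The carbon-linked groups have C9-S6 at 2.37 Å at the transition state of the ethyl member, C9-S6 at 2.37 Å at the transition state of the propyl member and C9-S6 at 2.41 Å at the transition state of the methoxymethyl member. The ester group on C4 comes with C9-S6 at 2.42 Å at the transition state of the methoxycarbonyl member. Does this distance go along with the barrier?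

Among the seven members, in three of the six pairs that differ in both, the lower barrier in electronic energy above the reactant at its lowest located minimum at ωB97M-V/def2-TZVP//B3LYP-D3(BJ)/def2-SVP in the gas phase goes with the shorter C9-S6 distance at the transition state, in the other three with the longer: the two do not go one way together; in five further pairs the barrier differs though that distance does not.

Now compare the two ends of the step, the ring and the separated molecules. The calculation reports a reaction energy for the methoxy member of 8.8 kcal/mol in electronic energy between the separate, relaxed molecules of the two sides at ωB97M-V/def2-TZVP//B3LYP-D3(BJ)/def2-SVP in the gas phase. Beside it stands a reaction energy for the ethoxy member of 9.2 kcal/mol in electronic energy between the separate, relaxed molecules of the two sides at ωB97M-V/def2-TZVP//B3LYP-D3(BJ)/def2-SVP in the gas phase. The third oxygen-linked group has a reaction energy for the methoxycarbonyloxy member of 13.9 kcal/mol in electronic energy between the separate, relaxed molecules of the two sides at ωB97M-V/def2-TZVP//B3LYP-D3(BJ)/def2-SVP in the gas phase. Among the carbon-linked groups there is a reaction energy for the ethyl member of 14.9 kcal/mol in electronic energy between the separate, relaxed molecules of the two sides at ωB97M-V/def2-TZVP//B3LYP-D3(BJ)/def2-SVP in the gas phase. Then comes a reaction energy for the propyl member of 15.0 kcal/mol in electronic energy between the separate, relaxed molecules of the two sides at ωB97M-V/def2-TZVP//B3LYP-D3(BJ)/def2-SVP in the gas phase. The ether-bearing chain has a reaction energy for the methoxymethyl member of 15.3 kcal/mol in electronic energy between the separate, relaxed molecules of the two sides at ωB97M-V/def2-TZVP//B3LYP-D3(BJ)/def2-SVP in the gas phase. The ester group brings a reaction energy for the methoxycarbonyl member of 16.4 kcal/mol in electronic energy between the separate, relaxed molecules of the two sides at ωB97M-V/def2-TZVP//B3LYP-D3(BJ)/def2-SVP in the gas phase. Does the reaction energy go along with the barrier?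

Among the seven members, in six of the ten pairs that differ in both, the lower barrier in electronic energy above the reactant at its lowest located minimum at ωB97M-V/def2-TZVP//B3LYP-D3(BJ)/def2-SVP in the gas phase goes with the higher reaction energy between the separate, relaxed molecules of the two sides, in the other four with the lower: the two do not go one way together; in one further pair the barrier differs though the reaction energy does not.

One atom remains to look at, the departing S6: in rising order of the charge on S6 at the transition state: the methoxycarbonyl member, 1.53 e, and the methoxymethyl member, 1.54 e, and the ethoxy member, 1.55 e, and the ethyl member, 1.55 e, and the propyl member, 1.55 e, about the same; the methoxy member, 1.58 e, and the methoxycarbonyloxy member, 1.58 e, about the same.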